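Faced with `CS(=O)(OCc1cc(-c2c(onc2C(NCC)=O)-c2cc([c:6]([cH:2][c:1]2O)[O:3][CH2:4][CH:10]=[CH2:8])C(C)C)on1)=O>>[C:6]1(=[O:3])[C@H:2]([CH2:8][CH:10]=[CH2:4])[C:1](=C(c2c(c(C(NCC)=O)no2)-c2onc(c2)COS(=O)(=O)C)C=C1C(C)C)O`, the forecaster thought of the ring that carries the ether oxygen: it would lose its aromatic character in the product.

The drawn structures fix the bonds that change: C8-C2 forms and C4-O3 breaks. In the reactant O3 links C6 to the allyl group. In the product C6 carries O3 as a carbonyl oxygen, and C2 bears one hydrogen and the allyl group. The allyl group is inverted, with C8 as the terminal alkene carbon of the reactant and C4 as that of the product. In kind, the step is a Claisen rearrangement of an allyl aryl ether.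

The forecaster reasoned that this loss of aromatic character would push the barrier up. The forecaster assumed that a parent allyl aryl ether would give the base value, and that the substituents would change it only slightly. The forecaster reasoned that the hydroxyl group on C1 would make C2 more nucleophilic and would stabilize the developing dienone. That effect should lower the barrier slightly. The isopropyl group should add only mild pressure on the ether, which might help a little. The distant heteroaryl groups, with their amide and mesylate, should have a small electron-withdrawing effect. The forecaster inferred a single figure for the barrier from these small corrections.

The forecaster pictured a transition state with two long partial bonds. The breaking C4-O3 bond should stretch a good deal from its length in the reactant. The forming C8-C2 bond should be somewhat longer, since the ring carbon should resist giving up its aromatic character.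

The origin of both energies and geometries is OrbMol v2, a neural network potential. Numbers mean gas-phase electronic energy, counted from the minimum on the reactant side.

The calculation shows a barrier of 34.2 kcal/mol. The blind forecast of 35.0 kcal/mol for the barrier proved 0.8 kcal/mol too high. For the step as a whole, the computed figure is a reaction energy of 3.7 kcal/mol, from one end of the path to the other. One starting conformer lies behind the barrier.

Bond orders give a view of the saddle point. Bond orders are Wiberg's, taken from GFN2-xTB. The two bonds that form and break show a C8-C2 bond order of 0.35 at the saddle point and a C4-O3 bond order of 0.35. Within the ring, the transition state has a C6-C2 bond order of 1.21 and a C2-C1 bond order of 1.22, and the carbonyl bond appears as an O3-C6 bond order of 1.42. Within the allyl group, the same structure has a C10-C4 bond order of 1.46 and a C8-C10 bond order of 1.47.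

Now the carbon-oxygen bond. The optimised reactant has a C4-O3 separation of 1.44 Å at the path's start, and the saddle point shows C4-O3 of length 2.02 Å at the transition state. The forecast of 2.20 Å for C4-O3 ended up 0.18 Å too long.

The new carbon-carbon bond appears in the product with C8-C2 of length 1.56 Å at the product end of the path, and the optimised saddle point shows C8-C2 at 2.15 Å at the saddle point. The forecast of 2.35 Å for C8-C2 came out 0.20 Å too long. The potential imitates ωB97M-V/def2-TZVPD. A fit to DFT on related steps lowered the energy of the saddle point by three tenths of a kcal/mol.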